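`[CH:9]#[N+:1][CH2-:4].CC(C)C[CH:7]=[C:3](C)C>>CC(C)C[C@H:7]1[CH:9]=[N:1][CH2:4][C:3]1(C)C`

`[CH:9]#[N+:1][CH2-:4].COC(OC)[CH:7]=[C:3](C)C>>COC(OC)[C@@H:7]1[CH:9]=[N:1][CH2:4][C:3]1(C)C`

The two reactions drawn here belong to one class: read from left to right, each is a 1,3-dipolar cycloaddition of a nitrile ylide to an alkene.

The single change between the two structures lies in the group on C7: an isobutyl group in the isobutyl member, a dimethoxymethyl group in the dimethoxymethyl member. In the isobutyl member this group joins C7 through a methylene carbon that carries an isopropyl end; in the dimethoxymethyl member it joins C7 through one carbon that carries two methoxy groups and a hydrogen. C7 is an alkene carbon, so the group stands directly on an atom that gains a bond. The nitrile ylide is the same in both members: a three-atom chain in which C9 bears one hydrogen and is triply bonded to N1, N1 bears a formal positive charge, and the methylene end C4 bears a formal negative charge. In each alkene, C7 carries a hydrogen and the changed group and is double-bonded to C3, which carries two methyl groups. Two bonds form, C9-C7 and C4-C3, and no bond is drawn as breaking; C7-C3 drops to a single bond. Each product is a five-membered ring of C7, C9, N1, C4 and C3, with a carbon-nitrogen double bond at C9, two methyl groups on C3 and the changed group on C7, now a stereocentre.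

Both members' barriers are counted from the separated molecules; two barriers that lie 1.0 kcal/mol or less apart count as too close to call; the numbers compared are barriers at B3LYP-D3(BJ)/def2-SVP in the gas phase; one set of geometries, from B3LYP-D3(BJ)/def2-SVP, serves both kinds of energy, and the harmonic frequencies come from there too; the zero-point-corrected energy is the electronic energy plus the zero-point energy of the harmonic vibrations. The isobutyl member's barrier stands at 9.3 kcal/mol and the dimethoxymethyl member's at 7.1 kcal/mol in electronic energy; between the two lies a gap of 2.2 kcal/mol, the dimethoxymethyl member being the lower. The barriers in the zero-point-corrected energy are 10.7 kcal/mol for the isobutyl member and 8.4 kcal/mol for the dimethoxymethyl member, a gap of 2.3 kcal/mol with the dimethoxymethyl member as the lower. Between electronic energy and the zero-point-corrected energy the two barriers move by +1.4 kcal/mol (the isobutyl member) and +1.3 kcal/mol (the dimethoxymethyl member); taken as the dimethoxymethyl member's barrier less the isobutyl member's, the gap is -2.2 kcal/mol in electronic energy and -2.3 kcal/mol in the zero-point-corrected energy, a move of 0.1 kcal/mol. For the 128 pairs counted in this class, which 130 reactions make up, barriers move by 1.3 kcal/mol in the median, gaps by 0.2 kcal/mol, each taken without its sign; in eight of ten pairs the gap moves by 0.4 kcal/mol at most; taken over the 94 pairs whose gap is called in electronic energy: the same order in the zero-point-corrected energy in 93, the other order in none, too close to call in 1; this pair is one of those counted. Where a further pair of the class comes in, the gap in the zero-point-corrected energy is usually found within 0.4 kcal/mol of the gap in electronic energy; a barrier by itself moves by 1.3 kcal/mol in the median, at least twice as far as a gap (0.2 kcal/mol); these numbers leave aside how near the harmonic treatment comes to the truth. For this pair the gap's move is 0.1 kcal/mol: within the 0.4 kcal/mol that covers eight cases of ten; the order of the two holds, with the dimethoxymethyl member the lower in electronic energy as in the zero-point-corrected energy.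

How often such an estimate holds was counted on some computed cases of the class; for further cases it may hold less often.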